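Which bonds does this step make and lose, and between which atoms?

The reactant `CC(C)(C)[C:1](=[CH2:2])[CH2:6][N+:5](C)(C)[O-:9]` carries a tert-butyl group on C1, the central carbon of its allyl unit. C1 is flanked by the terminal methylene carbon C2, joined to it by a double bond, and by the methylene carbon C6, which links it to the positively charged N5; N5 bears two methyl groups and the negatively charged O9. The product `CC(C)(C)[C:1]([CH2:2][O:9][N:5](C)C)=[CH2:6]` is a neutral isomer, a hydroxylamine derivative in which O9 stands between N5 and C2 and C6 is the terminal methylene carbon.

As drawn, from left to right, this step is a [2,3]-Meisenheimer rearrangement of an allylic amine oxide.

New on the product side is C2-O9: this bond forms between the two ends of the five-atom chain O9, N5, C6, C1, C2. Gone from the product side is C6-N5, which breaks, and the nitrogen is then attached to the carbon skeleton through O9 alone. In the same step C2-C1 drops to a single bond and C1-C6 rises to a double bond. Both reacting methylene carbons, C2 and C6, carry two hydrogens and no substituent. The two formal charges of the left side, on N5 and O9, are absent on the right.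

In this class one molecule becomes another; the two reaction energies told here are taken between the reactant and the product, each at its lowest located minimum, as the product side's energy less the reactant side's; geometries, harmonic frequencies and energies are all computed at B3LYP-D3(BJ)/def2-SVP in the gas phase; each species counts as an ideal gas at 1 atm, 298.15 K; what is called the entropy term is minus the temperature times the change of entropy: plus where entropy is lost, minus where it is gained. The electronic reaction energy of this step, -14.8 kcal/mol, becomes -17.0 kcal/mol in free energy: the correction amounts to -2.2 kcal/mol. By itself the entropy term is -1.7 kcal/mol: no molecule is gained or lost, so almost none of the free motion becomes vibration, or vibration free motion; zero-point energy and thermal enthalpy make up the other -0.5 kcal/mol of the correction. Over 17,607 computed steps of every class in which one molecule becomes another (up to 26 non-hydrogen atoms), the median of the corrections is +0.1 kcal/mol and four in five fall between -1.6 kcal/mol and +3.1 kcal/mol; for a step whose class is not counted, that gives the rule by the count of molecules: the electronic reaction energy as it stands, margin 3.0 kcal/mol. In this class by itself 91 steps are counted: a median correction of -1.8 kcal/mol, with four in five from -2.5 kcal/mol to -1.0 kcal/mol; the step told here stands inside that range. On a further step of the class the estimate of the reaction energy in free energy is its electronic reaction energy less 1.8 kcal/mol, with a margin of 0.8 kcal/mol, that range's farthest reach from its median, which covers at least four in five of the counted steps; it is the correction's spread that the margin measures: how accurate the reaction energy is at this level is another matter. This step by the count of molecules: -14.8 kcal/mol unchanged, against -17.0 kcal/mol from the calculation, a gap of 2.2 kcal/mol, inside the count's margin of 3.0 kcal/mol. Worked with the class's median, -14.8 kcal/mol less 1.8 kcal/mol comes to -16.6 kcal/mol, which lies 0.4 kcal/mol from the computed -17.0 kcal/mol, inside the class's margin of 0.8 kcal/mol; the nearer estimate is the class's.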